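The reactant side holds one molecule: a vinyl ketone whose carbonyl carbon also carries a carbon bearing two amino groups.

`N[CH:7]([C:2](=O)[CH:6]=[CH2:1])[NH2:9]>>[H]/[N:9]=[CH:7]/N.O=[C:2]=[CH:6][CH3:1]`

On the product side stand a formamidine and methylketene. In the list of changes, C1-H9 forms, N9-H9 breaks and C7-C2 breaks. The reacting atoms make a ring of six at the transition state.

For the formamidine and the ketene, at the product end of the path the product molecules lie side by side in one complex.

In the order reactant end of the path, transition state, product end, the bonds that change have these Wiberg orders (IAO basis, at B3LYP-D3(BJ)/def2-SVP): C1-H9 0.00, 0.29, 0.93; N9-H9 0.92, 0.62, 0.01; C7-C2 0.93, 0.27, 0.00; C7-N9 1.03, 1.35, 1.81; C2-C6 1.03, 1.42, 1.75; C6-C1 1.92, 1.36, 1.00.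

C7-C2 joins the diamino carbon to the carbonyl carbon, and C1-H9 joins the terminal vinyl carbon to the hydrogen that comes from one amino group. In the calculation, of the bonds that form or break, C7-C2, which breaks, has come furthest at the transition state, 72% of its change in bond order, and C1-H9, which forms, least, 31%.

Over the bonds that form or break (C1-H9, N9-H9 and C7-C2), and not over those that only change their order, the synchronicity at the transition state comes to 0.71; at 1 all of them would have gone through the same share of their change in bond order.

The transition state has a single imaginary frequency of 885i cm-1; of the stretching of the three forming and breaking bonds in that mode C1-H9 makes up the largest share, 60%.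

Atom by atom, the IAO charge, at B3LYP-D3(BJ)/def2-SVP, in e at the reactant end of the path, the transition state, the product end: H9 0.24, 0.21, 0.15; N9 -0.54, -0.47, -0.53; C7 0.06, 0.08, 0.15; C2 0.34, 0.31, 0.41; C6 -0.17, -0.23, -0.34; C1 -0.26, -0.42, -0.37.

C1 is the methylene end of the vinyl group, bonded to C6 in the reactant and the carbon of the methyl group in the ketene. By the computed charges, among the named atoms C1 has become more negative by 0.16 e on the way to the transition state, more than any other.

Added up over the changing bonds that end at one atom, the Wiberg orders at the reactant end of the path, at the transition state and at the product end come to: C1 (C1-H9 and C6-C1): 1.92, 1.65, 1.93, lowest at the transition state.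

For the passage of H9 from the amino nitrogen to the vinyl end, the calculation gives a 52.5 kcal/mol barrier in electronic energy above the minimum at the reactant end of the path at ωB97M-V/def2-TZVP//B3LYP-D3(BJ)/def2-SVP in the gas phase.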